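`C[CH:6]=[C:4]=O.C[Si](C)(C)OC[CH:2]=[O:7]>>C[Si](C)(C)OC[C@@H:2]1[C@H:6](C)[C:4](=O)[O:7]1`

`O=[C:4]=[CH:6]F.C[Si](C)(C)OC[CH:2]=[O:7]>>C[Si](C)(C)OC[C@H:2]1[C@@H:6](F)[C:4](=O)[O:7]1`

Each of the two reactions drawn here, read from left to right, is a [2+2] cycloaddition of a ketene with a carbonyl compound to a beta-lactone.

Same in both: the carbonyl partner, an aldehyde with a trimethylsilyl ether on its neighbouring carbon. The aldehyde carbon C2 carries O7 as its carbonyl oxygen, one hydrogen, and a methylene group joined through an oxygen to the silicon. The other partner is a ketene each time: C4 is its central carbon, double-bonded to its own oxygen and to C6.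

Bond changes, for both reactions: C6-C2 forms and C4-O7 forms. C6-C4 drops to a single bond, and C2-O7 drops to a single bond.

Now the one change. The varied group stands on C6: a methyl group in the methyl member, a fluorine atom in the fluoro member, with hydrogen as the other substituent there in both. C6 is one end of the new C6-C2 bond, so the varied group sits directly on an atom that picks up a bond.

Each product is a beta-lactone, a four-membered ring. Its ring runs C2, C6, C4, O7 and closes back on C2. C4 keeps its outer oxygen as the lactone carbonyl, C2 keeps the silyl ether side chain, and C6 keeps the varied group.

Either member's barrier starts from the separated molecules; a gap is called only where it is larger than 1.0 kcal/mol; the geometries come from B3LYP-D3(BJ)/def2-SVP for both levels; the numbers compared are electronic energies in the gas phase.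

The methyl member comes to a barrier of 22.7 kcal/mol at M06-2X/def2-TZVP, the fluoro member to one of 11.0 kcal/mol: the two lie 11.7 kcal/mol apart, and the fluoro member has the lower barrier.

At ωB97M-V/def2-TZVP one finds a barrier of 22.2 kcal/mol for the methyl member and of 10.1 kcal/mol for the fluoro member, a gap of 12.1 kcal/mol with the fluoro member as the lower.

From M06-2X/def2-TZVP to ωB97M-V/def2-TZVP the methyl member's barrier moves by -0.5 kcal/mol and the fluoro member's by -0.9 kcal/mol; the gap between the two, counted as the fluoro member's barrier less the methyl member's, changes from -11.7 kcal/mol to -12.1 kcal/mol, by 0.4 kcal/mol.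

With 461 pairs of 357 reactions of this class counted, by size, the median move is 1.0 kcal/mol for a barrier and 0.2 kcal/mol for a gap, and eight gaps of ten move by 0.6 kcal/mol or less; the order that is called at M06-2X/def2-TZVP, in 335 pairs, stands at ωB97M-V/def2-TZVP in 322, is turned round in none and is too close to call in 13; this pair is among those counted.

As for a further pair of this class, the gap at M06-2X/def2-TZVP stands for the gap at ωB97M-V/def2-TZVP, give or take 0.6 kcal/mol in eight cases of ten; the barriers themselves move at least twice as far: 1.0 kcal/mol in the median against 0.2 kcal/mol; what is counted is what the change of level does to a pair's gap, not the error of either level.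

The gap of this pair moves by 0.4 kcal/mol, which lies within the 0.6 kcal/mol that covers eight cases of ten; the pair's order holds: the fluoro member has the lower barrier at M06-2X/def2-TZVP and at ωB97M-V/def2-TZVP.

How often such an estimate holds was counted on some computed cases of the class; for further cases it may hold less often.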